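`C[C:3]1=[CH:6][CH2:4][S:7](=O)(=O)[C@H:8]1C`

One position changes in this series: C3, the ring carbon that carries the group under test. The groups tried there are (methoxycarbonyl)methyl, acetoxy, 2-methoxyphenyl, methyl, acetyl(methyl)amino, ethyl, 3-methoxyphenyl, 4-methoxyphenyl, ethoxycarbonyl and isopropyl.

Everything else stays put. Take the methyl member as the example: `C[C:3]1=[CH:6][CH2:4][S:7](=O)(=O)[C@H:8]1C>>C/[C:3]([CH:6]=[CH2:4])=[CH:8]/C.O=[S:7]=O`. The ring has five atoms: C3, C6, C4, S7 and C8. C3 and C6 share the ring's double bond, C8 carries a methyl group in every member, and S7 carries two oxygens. In this step sulfur dioxide, `O=[S:7]=O`, leaves the ring, and the open chain `[CH2:4]=[CH:6]/[C:3](C)=[CH:8]\C` stays behind. Two bonds break, C4-S7 and C8-S7. C4-C6 rises to a double bond, C3-C8 rises to a double bond, and C6-C3 drops to a single bond.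

So the group under test is not a bystander. It is bonded to C3, an atom that trades one double bond for another. C3 is also bonded directly to C8, one end of a breaking bond, while C4, one end of the other breaking bond, is reached from C3 through C6.

The drawn structures sort the members by the atom that joins the group to C3, and that gives three sets. Eight groups join through carbon, one through oxygen and one through nitrogen. Within the carbon set, methyl, ethyl and isopropyl are plain chains, and (methoxycarbonyl)methyl has a methylene between C3 and the ester group. The ethoxycarbonyl group puts its carbonyl carbon straight on C3. The three methoxyphenyl groups put a benzene ring on C3 and differ only in the place of the methoxy group. The acetoxy and acetyl(methyl)amino groups each have an acetyl group on the atom joined to C3.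

What I want from the calculation is plain. How high is the climb for each group, and do these three sets stay apart in it?

Now to the climb. Energies are given in electronic energy at ωB97M-V/def2-TZVP//B3LYP-D3(BJ)/def2-SVP in the gas phase, unless something else is named, and a barrier is counted from the minimum at the reactant end of the path. The lowest barrier in electronic energy above the minimum at the reactant end of the path at ωB97M-V/def2-TZVP//B3LYP-D3(BJ)/def2-SVP in the gas phase in the series is 34.7 kcal/mol, for the acetyl(methyl)amino member. The oxygen-bound group goes next to one of the carbon-bound groups: the barrier in electronic energy above the minimum at the reactant end of the path at ωB97M-V/def2-TZVP//B3LYP-D3(BJ)/def2-SVP in the gas phase for the (methoxycarbonyl)methyl member, 37.0 kcal/mol, and that for the acetoxy member, 37.3 kcal/mol, are about the same. The ethoxycarbonyl group pairs with one of the methoxyphenyl groups: the barrier in electronic energy above the minimum at the reactant end of the path at ωB97M-V/def2-TZVP//B3LYP-D3(BJ)/def2-SVP in the gas phase for the 4-methoxyphenyl member, 37.6 kcal/mol, and that for the ethoxycarbonyl member, 37.2 kcal/mol, are about the same. A plain chain meets another methoxyphenyl group: the barrier in electronic energy above the minimum at the reactant end of the path at ωB97M-V/def2-TZVP//B3LYP-D3(BJ)/def2-SVP in the gas phase for the ethyl member, 38.8 kcal/mol, and that for the 3-methoxyphenyl member, 37.9 kcal/mol, are about the same. The remaining methoxyphenyl group, the one with its methoxy next to the bond to C3, meets the methyl group: the barrier in electronic energy above the minimum at the reactant end of the path at ωB97M-V/def2-TZVP//B3LYP-D3(BJ)/def2-SVP in the gas phase for the methyl member, 38.5 kcal/mol, is lower than that for the 2-methoxyphenyl member, 39.6 kcal/mol. The isopropyl member comes out with a barrier of 37.7 kcal/mol in electronic energy above the minimum at the reactant end of the path at ωB97M-V/def2-TZVP//B3LYP-D3(BJ)/def2-SVP in the gas phase for the isopropyl member. The spread over the whole set is a range of 4.9 kcal/mol between the lowest and the highest value of the barrier in electronic energy above the minimum at the reactant end of the path at ωB97M-V/def2-TZVP//B3LYP-D3(BJ)/def2-SVP in the gas phase in the series.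

What else changes from group to group? One candidate can be read on the starting ring: the charge on C3, the atom that bears the group. The charges are IAO charges and the bond orders are of Wiberg's kind, in the IAO basis, at B3LYP-D3(BJ)/def2-SVP. In rising order of the charge on C3 at the reactant end of the path: the ethoxycarbonyl member, -0.06 e; the 2-methoxyphenyl member, 0.01 e, and the 3-methoxyphenyl member, 0.01 e, and the 4-methoxyphenyl member, 0.01 e, and the isopropyl member, 0.01 e, and the (methoxycarbonyl)methyl member, 0.02 e, and the ethyl member, 0.02 e, and the methyl member, 0.02 e, about the same; the acetyl(methyl)amino member, 0.10 e; the acetoxy member, 0.19 e. Can a straight line be drawn from this charge to the barrier? Across the series the barrier in electronic energy above the minimum at the reactant end of the path at ωB97M-V/def2-TZVP//B3LYP-D3(BJ)/def2-SVP in the gas phase shows no usable straight-line relation with the charge on C3 at the reactant end of the path.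

Next comes the saddle point itself. How far have the two carbon-sulfur bonds gone there, and how evenly? The transition state is central in all ten members. The nitrogen-bound group gives a clear case: C4-S7 has made 65% of its change in bond order at the transition state of the acetyl(methyl)amino member, and C8-S7 has made 45% of its change in bond order. The figure for how evenly the bonds change is the synchronicity, and this member shows a synchronicity of 0.82 at the transition state of the acetyl(methyl)amino member. Turning to the oxygen-bound group, C4-S7 is further along than C8-S7 at the transition state of the acetoxy member, with a synchronicity of 0.86 at the transition state of the acetoxy member. In the group with the methoxy at the far end of the benzene ring, C4-S7 has made 65% of its change in bond order at the transition state of the 4-methoxyphenyl member, and C8-S7 has made 44% of its change in bond order. That member has a synchronicity of 0.81 at the transition state of the 4-methoxyphenyl member. The ethoxycarbonyl group, with its carbonyl carbon on C3, shows a synchronicity of 0.92 at the transition state of the ethoxycarbonyl member.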